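`COC[N:4]=[N+:8]=[N-:6].COC(=O)C[C:2](C)=[CH2:9]`

Does a transition state register the exchange of one group on C2, and if so, in which bond? Take the reaction as drawn for one member: `COC[N:4]=[N+:8]=[N-:6].COC(=O)C[C:2](C)=[CH2:9]>>COC[N:4]1[N:8]=[N:6][C@@:2](C)(CC(=O)OC)[CH2:9]1`. The azide `COC[N:4]=[N+:8]=[N-:6]` meets the alkene `[CH2:9]=[C:2](C)CC(=O)OC`. Two bonds form, N4-C9 and N6-C2, while C9-C2 and N4-N8 each drop to a single bond, and a ring of five atoms closes. The second member has the same azide and the alkene `[CH2:9]=[C:2](C)C1CCC1`. Each alkene carries a methyl group on C2 and a methylene end at C9. The second group on C2 is what differs: a methylene bearing the ester group in the (methoxycarbonyl)methyl member, a ring of four carbons joined directly in the cyclobutyl member. The change sits on an atom that gains a bond, and C9 stands next to that atom.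

A sceptic wants three answers. How high is the barrier in each member? How long is N6-C2 at each transition state? Does N4-C9, one atom further off, respond at all?

Energies need a convention: the setting, unless another is named: electronic energy, ωB97M-V/def2-TZVP//B3LYP-D3(BJ)/def2-SVP, the gas phase, with a barrier measured from the separated molecules. What, then, does the exchange do to the barrier? From the cyclobutyl member to the (methoxycarbonyl)methyl member the barrier in electronic energy above the separated molecules at ωB97M-V/def2-TZVP//B3LYP-D3(BJ)/def2-SVP in the gas phase goes down by 1.1 kcal/mol, from 21.1 kcal/mol to 20.0 kcal/mol. What do the same two saddle points give with the functional of the geometry optimisation? The barrier in electronic energy above the separated molecules at B3LYP-D3(BJ)/def2-SVP in the gas phase for the (methoxycarbonyl)methyl member, 11.4 kcal/mol, is lower than that for the cyclobutyl member, 14.0 kcal/mol.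

A barrier is one number per member, and the structures are the next thing to inspect. Bond changes need a convention too: bond orders are Wiberg bond orders in the IAO basis, at B3LYP-D3(BJ)/def2-SVP. Where do the two saddle points stand on the path? The transition state is early in both members.

The bond to ask about now is N6-C2, the one that closes on the carbon carrying the exchanged group. How long is it in each member? N6-C2 at the transition state of the cyclobutyl member, 2.22 Å, is longer than that bond at the transition state of the (methoxycarbonyl)methyl member, 2.15 Å. Does N4-C9 differ as well, and how evenly do the two new bonds develop? The two members are about the same in the N4-C9 distance, the mean share of their change in bond order that the two forming bonds have made and the synchronicity, all at the transition state. How do the two distances compare within each structure? N4-C9 at the transition state of the cyclobutyl member, 2.17 Å, is shorter than N6-C2, 2.22 Å. Now the other member: N4-C9 at the transition state of the (methoxycarbonyl)methyl member, 2.17 Å, and N6-C2, 2.15 Å, are about the same.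

Does anything of the exchange remain once the ring has closed? The reaction energy in electronic energy between the separate, relaxed molecules of the two sides at ωB97M-V/def2-TZVP//B3LYP-D3(BJ)/def2-SVP in the gas phase for the cyclobutyl member, -34.8 kcal/mol, and that for the (methoxycarbonyl)methyl member, -34.8 kcal/mol, are about the same.

And the bond lengths at the transition state, set against the two barriers?

In this pair the lower barrier in electronic energy above the separated molecules at ωB97M-V/def2-TZVP//B3LYP-D3(BJ)/def2-SVP in the gas phase goes with the shorter N6-C2 distance at the transition state.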